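The bonds to be made and broken stand in the labelled equation `[CH:7]#[N+:5][O-:4].CC(=O)[C:1]1=[CH:2]CCCC1>>CC(=O)[C@:1]12CCCC[C@H:2]1[O:4][N:5]=[CH:7]2`. Two bonds form, C7-C1 and O4-C2, and no bond breaks outright. C7-N5 drops to a double bond from the triple bond drawn in the reactant, and C1-C2 drops to a single bond. N5-O4 is drawn as a single bond on both sides of the equation. The three-atom partner, `[CH:7]#[N+:5][O-:4]`, is the parent nitrile oxide: C7 carries one hydrogen, N5 bears the formal positive charge and O4 the formal negative charge. The other partner, `CC(=O)[C:1]1=[CH:2]CCCC1`, is a six-membered carbocycle with its one double bond between C1 and C2. C1 bears the acetyl group and C2 bears a hydrogen.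

The labels fix the orientation of the addition. The carbon end of the nitrile oxide, C7, bonds to C1, the ring carbon with the acetyl group, and the oxygen end, O4, bonds to C2, the ring carbon with the hydrogen. In the product `CC(=O)[C@@:1]12[CH:7]=[N:5][O:4][C@@H:2]1CCCC2` a new ring closes through C1, C7, N5, O4 and C2, and it shares C1-C2 with the carbocycle. C1 then has four carbon neighbours, C2 has O4, a hydrogen and two carbon neighbours, and both are stereocentres as drawn. C7 keeps its hydrogen and stands double-bonded to N5, and no formal charge remains on N5 or O4. The acetyl group and the four ring methylene groups carry no label, and none of their bonds changes in the equation.

At the saddle point between the two sides the acetyl carbonyl group is s-trans to the reacting C1-C2 double bond, and the reacting atoms form a ring of five atoms. The drawn structures fix the connectivity and leave the energy of that saddle point open.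

Each number in a solvent rests on single points at the gas-phase geometries, in electronic energy at B3LYP-D3(BJ)/def2-SVP, and is set against the gas phase; the barrier is counted from the complex of the two partners; up to 0.5 kcal/mol counts as about the same. For this addition the calculation gives a barrier of 18.0 kcal/mol in the gas phase. In the conductor-like model acetonitrile lowers the barrier by 1.1 kcal/mol and toluene lowers it by 0.6 kcal/mol. In SMD acetonitrile lowers the barrier by 1.4 kcal/mol and toluene lowers it by 0.5 kcal/mol: the second counts as about the same as in the gas phase. Which of the two continuum models is used, the conductor-like one or SMD, moves the barrier by no more than 0.5 kcal/mol for either solvent. The charges are IAO charges. The labelled atoms are C1 and C2 of the ring double bond and C7, N5 and O4 of the nitrile oxide, and the bonds that change at them are C7-C1, O4-C2, C7-N5, C1-C2 and N5-O4; the last changes in its computed bond order, though it is drawn as a single bond on both sides. Signs aside, the labelled atoms bear 0.24 e less charge at the transition state than at the reactant end of the path. Take 100 steps computed alike whose labelled atoms bear over 0.10 e less charge, signs aside, at the transition state: acetonitrile in the conductor-like model lowers the barrier in 30 of them, leaves it about the same in 35 and raises it in 35; this step is among the 30 with the lower barrier; in SMD acetonitrile lowers this step's barrier.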